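On seeing the structures, the forecaster thought of the sulfur-nitrogen link and the allyl group on sulfur. The step, as drawn, is `COC[S@:7]([CH2:3][C:5](C)=[CH2:8])=[N:9]C(C)=O>>COC[S:7][N:9](C(C)=O)[CH2:8][C:5](C)=[CH2:3]`. The step drawn here, read from left to right, is a [2,3] rearrangement of an allyl sulfilimine to an N-allyl sulfenamide.

Read the drawing from left to right and follow the atoms by their labels. S7 carries a methoxymethyl group, the allyl chain through C3, and a double bond to nitrogen. N9 carries an acetyl group, and C5, in the middle of the allyl chain, carries a methyl group. C3-S7 breaks and C8-N9 forms, so the allyl chain arrives on nitrogen through its other end. C8-C5 drops to a single bond and C5-C3 rises to a double bond. The carbon chain keeps its three atoms, C3, C5 and C8, and only swaps the end that holds the heteroatom. Sulfur stays on nitrogen through all of this, now by a single bond. The acetyl, methyl and methoxymethyl groups stay where they are.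

The forecaster reasoned that the step would trade a charge-separated sulfilimine for a neutral sulfenamide. It expected a good deal of energy to come out of that trade. From that release the forecaster inferred an early transition state with the breaking bond only modestly stretched and the forming bond still long. The forecaster judged that the acetyl group would make nitrogen a weaker attacker and push the barrier up a little. It reasoned that the methyl group on C5 should slightly stabilize the partial positive character building on the allyl fragment. The forecaster weighed these two effects against each other to reach a figure for the barrier. The forecaster reasoned that C3-S7 would be stretched past a normal single bond at the transition state. It expected C8-N9 to be still some way from its final length.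

Now the calculation. A chemist reading this result wants three things from it: how long the two changing bonds are at the top, how high the top is, and how the work is shared between the bonds. The path has a saddle point with a single imaginary frequency of 243i cm-1, and the path runs in one stage.

Take the bond that is lost. It starts from C3-S7 at 1.87 Å at the reactant end of the path. Then comes C3-S7 at 2.42 Å at the transition state. The forecast of 2.35 Å for C3-S7 turned out 0.07 Å too short, which counts as a hit.

The new bond is next. The sulfenamide carries C8-N9 at 1.47 Å at the product end of the path. On the way there, the saddle point has C8-N9 at 2.35 Å at the transition state. The forecast of 2.15 Å for C8-N9 turned out 0.20 Å too short.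

Energy is the next question for anyone planning to use this step. The setting, unless another is named: electronic energy with zero-point energy, ωB97M-V/def2-TZVP//B3LYP-D3(BJ)/def2-SVP, the gas phase, with a barrier measured from the reactant at its lowest located minimum. Across the whole step the calculation gives a reaction energy of -21.7 kcal/mol at ωB97M-V/def2-TZVP//B3LYP-D3(BJ)/def2-SVP in the gas phase, in electronic energy with zero-point energy, between the reactant and the product, each at its lowest located minimum. The height of the climb comes next. On the geometries optimised at B3LYP-D3(BJ)/def2-SVP, the saddle point's and those of the minima on both sides, the barrier in electronic energy with zero-point energy above the reactant at its lowest located minimum in the gas phase comes to 15.6 kcal/mol at B3LYP-D3(BJ)/def2-SVP, 21.5 kcal/mol at M06-2X/6-31G(d), 19.1 kcal/mol at PBE0-D3(BJ)/def2-SVP, 25.8 kcal/mol at ωB97X-D/def2-TZVP and 25.9 kcal/mol at ωB97M-V/def2-TZVP. The blind forecast of 21.0 kcal/mol for the barrier in electronic energy with zero-point energy above the reactant at its lowest located minimum at ωB97M-V/def2-TZVP//B3LYP-D3(BJ)/def2-SVP in the gas phase turned out 4.9 kcal/mol too low.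

A chemist choosing a medium will ask about that too. The barrier, counted from the reactant at its lowest located minimum, rises by 1.5 kcal/mol on the way from the gas phase into a conductor-like polarizable continuum model of acetonitrile, at B3LYP-D3(BJ)/def2-SVP, in electronic energy. The barrier, counted from the reactant at its lowest located minimum, moves by 0.6 kcal/mol on the way from the gas phase into the SMD (solvation model based on density) continuum model of acetonitrile, at B3LYP-D3(BJ)/def2-SVP, in electronic energy: the two values count as about the same.

What remains is the shape of the saddle point. Charges are IAO charges and bond orders are Wiberg bond orders in the IAO basis, at B3LYP-D3(BJ)/def2-SVP. The optimised structure has C8-N9 with a bond order of 0.24 at the transition state and C3-S7 with a bond order of 0.41. The allyl chain shows C5-C3 with a bond order of 1.38 and C8-C5 with a bond order of 1.53. How far has each of the two bonds come? C8-N9 has made 24% of its change in bond order, and C3-S7 has made 52% of its change in bond order. Along the path C8-N9 lags behind C3-S7. The motion over the top has its own say. C8-N9 makes up 61% of the stretching of the two forming and breaking bonds in the imaginary mode, and C3-S7 makes up 39% of the stretching of the two forming and breaking bonds in the imaginary mode. The pair shows a synchronicity of 0.63 at the transition state. On average the two forming and breaking bonds stand at 38% of their change in bond order at the transition state. The blind forecast that the transition state would be early holds: the transition state is early.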